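I start with the drawing, because the drawing is all I need for now: `[H]/N=[CH:7]\[CH2:6]/[C:2](C)=[N:9]/[H]>>[H]/N=[CH:7]\[NH:9][C:2](C)=[CH2:6]`. What sits on the reacting atoms? C2 carries a methyl group and a double bond to N9. N9 carries one hydrogen. C6 is a methylene group, joined to C2 on one side and to C7 on the other. C7 carries one hydrogen and its own double bond to a second nitrogen. That second nitrogen keeps its double bond on both sides of the arrow, so I set it aside.

Now the right-hand side. N9 stands between C2 and C7. C2 still carries the methyl group. C6 has become a methylene end, double-bonded to C2.

I write down the changes. N9-C7 forms. C7-C6 breaks. C2-C6 rises to a double bond. N9-C2 drops to a single bond. So C7 moves from one end of the unit C6, C2, N9 to the other end. Four atoms take part, and at the transition state they form a ring of four atoms. That much is fixed by the drawing.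

What would one expect from the structures alone? The forecaster pictured a shift of C7 across the three-atom unit in a single four-centre arrangement. It reasoned that such a shift of a carbon group would be electronically disfavoured. The forecaster thought that the methyl group on C2 would give little help. It argued, mistakenly, that C7 would have to become something close to pentacoordinate, when this trigonal imine carbon would be only tetracoordinate even with both C6 and N9 attached. From this it guessed a definite figure for the barrier, in the range of thermal shifts of carbon groups. The forecaster reasoned that C7-C6 would have to stretch before N9 could get close enough to C7 to bond. The breaking bond would lead and the forming bond would lag. It expected a central transition state, roughly midway between the two ends, since the product would not be strongly favoured. It also expected a single stage through one transition state, with no intermediate on the way.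

Now I walk the path, and I fix the terms I will use. Unless something else is named, an energy here is an electronic energy at B3LYP-D3(BJ)/def2-SVP in the gas phase, and a barrier is counted from the minimum at the reactant end of the path. The bond orders are of Wiberg's kind, in the IAO basis.

Which two bonds do I watch? N9-C7 and C7-C6, the one that forms and the one that breaks. I take a point near the start of the stretch. At 1% of the stretch of the path in which the bonds change the electronic energy at B3LYP-D3(BJ)/def2-SVP in the gas phase is 18.0 kcal/mol above the minimum at the reactant end of the path, with N9-C7 at 2.18 Å (bond order 0.08), C7-C6 at 1.57 Å (0.96).

Next I go to the top of the climb. Where does the transition state lie? The transition state lies at 48% of the stretch of the path in which the bonds change. The blind forecast that the transition state would be central holds: judged by how far the bond changes have come, the transition state is central.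

How high is that top? The saddle point carries a barrier of 57.8 kcal/mol in electronic energy above the minimum at the reactant end of the path at B3LYP-D3(BJ)/def2-SVP in the gas phase. Beside it stands a barrier of 60.0 kcal/mol in electronic energy above the minimum at the reactant end of the path at ωB97M-V/def2-TZVP//B3LYP-D3(BJ)/def2-SVP in the gas phase. For the height itself, the blind forecast of 48.0 kcal/mol for the barrier in electronic energy above the minimum at the reactant end of the path at B3LYP-D3(BJ)/def2-SVP in the gas phase was 9.8 kcal/mol too low.

Do the two bonds change together or one after the other? I look for the mark on the path where each has gone through the middle of its change. N9-C7 reaches half of its change at 42% of the stretch of the path in which the bonds change, and C7-C6 reaches half of its change at 52% of that stretch. The blind forecast that C7-C6 would change before N9-C7 along the path has the numbers leaning against it: they put N9-C7 ahead, though not by enough on every measure for a firm call.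

How many stages does the path have? The forecast that the path would run in one stage holds: the path has a single stage.

One more look at the same two bonds, now at the closing part of the stretch. At 98% of the stretch of the path in which the bonds change the electronic energy at B3LYP-D3(BJ)/def2-SVP in the gas phase is 13.0 kcal/mol above the minimum at the reactant end of the path, with N9-C7 at 1.42 Å (bond order 1.04), C7-C6 at 2.46 Å (0.03). At 98% of that stretch the path is not yet at its end: the energy there lies 18.5 kcal/mol above the minimum at the product end of the path. The calculation gives a reaction energy of -5.5 kcal/mol in electronic energy between the minima at the two ends of the path at B3LYP-D3(BJ)/def2-SVP in the gas phase.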